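In the step `[CH2:1]([C@H:4](C1C(c2c(C(=O)C=1)cccc2)=O)[O:7][C:2](C)=[O:9])Cc1ccccc1>>C[C:2](=[O:7])[OH:9].c1ccc(cc1)C/[CH:1]=[CH:4]/C1C(c2ccccc2C(C=1)=O)=O`, the bond O9-H1 has to form, while O7-C4 and C1-H1 have to break. Read left to right, the step is a loss of acetic acid from an acetate. In the reactant, C2 bears a methyl group, the carbonyl oxygen O9 and the ester oxygen O7, and O7 joins this acetyl unit to C4. C4 bears one hydrogen, O7, C1 and a carbon of the quinone ring; that ring carbon has a double bond to its ring neighbour. C1 is a methylene carbon with two hydrogens, one of them H1, and it carries a benzyl group. H1 therefore moves between C1 and O9, and O7 separates from C4 as part of the same acetyl unit. In the drawn products, C2-O9 turns into a single bond, C2-O7 rises to a double bond, and C4-C1 rises to a double bond attached to the quinone ring. C4 and C1 each bear one hydrogen in that product, and the benzyl group stays on C1. Three questions are open. How long are the bonds that form or break at the saddle point? What bond orders do the reacting atoms show there? What is the barrier?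

The acetate carries O7-C4 measuring 1.44 Å at the reactant end of the path and a C1-H1 distance of 1.09 Å at the reactant end of the path. Acetic acid has O9-H1 measuring 0.98 Å at the path's end. The optimised saddle point has O9-H1 at 1.33 Å and O7-C4 at 2.00 Å and C1-H1 at 1.30 Å in the transition structure.

Here, the Wiberg bond orders come from GFN2-xTB. The bonds that form or break show O9-H1 with a bond order of 0.35 in the transition structure, O7-C4 with a bond order of 0.30 and C1-H1 with a bond order of 0.44. Around C2, the acetyl unit has C2-O9 with a bond order of 1.41 and C2-O7 with a bond order of 1.47. The two carbons that become doubly bonded show C4-C1 with a bond order of 1.36.

The energies remain. The origin of the geometries and energies is the neural network potential OrbMol v2. The potential was fitted to ωB97M-V/def2-TZVPD. A small network taught on like steps at the potential's target DFT level adjusted the electronic energies and left the geometries unchanged. For these energies, numbers mean gas-phase electronic energy, measured from the minimum on the reactant side. The calculation shows a barrier of 44.6 kcal/mol. The balance of the step is an energy change of -1.0 kcal/mol between the minima at either end, with the products together as one complex. A single starting conformer stands behind the barrier. The electronic energies hold no zero-point energy, and a hydrogen moves in this step. Not drawn is a hydrogen bond at the end, from the former H1 to a carbonyl oxygen.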